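Question: for the addition of `CC(=O)C#[N+][O-]` to `C#CC(C)=O`, what does "the barrier" mean, and how does its value depend on the kind of energy and on the starting point of the count?

Start with the drawn structures. In `CC(=O)[C:2]#[N+:3][O-:4]` an acetyl group sits on C2, and O4 carries the formal negative charge next to the positive N3. In `CC(=O)[C:8]#[CH:9]` the acetyl group sits on C8, while C9 bears only a hydrogen. C2-C8 forms and O4-C9 forms, which gives `CC(=O)[c:2]1[n:3][o:4][cH:9][c:8]1C(C)=O`, a ring with the two acetyl groups on neighbouring carbons. At the transition state the reacting atoms form a ring of five atoms.

The forecaster reasoned that the oxygen end of the dipole would meet the electrophilic terminal carbon of the alkyne in a matched sense. It reasoned that acetyl groups on both partners would reduce the frontier-orbital benefit. The forecaster thought that joining two substituted carbons would add to the climb, and it expected alkynes to react less readily than alkenes. For the reaction energy it expected a strongly exothermic step, since two pi bonds would be traded for two sigma bonds in an aromatic ring. The forecaster thought that the neighbouring acetyl groups would temper this slightly.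

Now the convention: what follows is electronic energy at ωB97M-V/def2-TZVP on geometries from B3LYP-D3(BJ)/def2-SVP in the gas phase wherever nothing else is named, with each barrier counted from the separated molecules. On that footing the saddle point stands at a barrier of 9.7 kcal/mol in electronic energy above the separated molecules at ωB97M-V/def2-TZVP//B3LYP-D3(BJ)/def2-SVP in the gas phase. The blind forecast of 13.0 kcal/mol for the barrier in electronic energy above the separated molecules at ωB97M-V/def2-TZVP//B3LYP-D3(BJ)/def2-SVP in the gas phase was 3.3 kcal/mol too high. The product side gives a reaction energy in electronic energy between the separate, relaxed molecules of the two sides at ωB97M-V/def2-TZVP//B3LYP-D3(BJ)/def2-SVP in the gas phase that comes to -88.8 kcal/mol. As to this second quantity, the blind forecast of -66.0 kcal/mol for the reaction energy in electronic energy between the separate, relaxed molecules of the two sides at ωB97M-V/def2-TZVP//B3LYP-D3(BJ)/def2-SVP in the gas phase was 22.8 kcal/mol too high.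

Next, the kind of energy. Going from electronic energy to electronic energy with zero-point energy at B3LYP-D3(BJ)/def2-SVP in the gas phase moves the barrier, counted from the separated molecules, by 0.5 kcal/mol, which counts as about the same. Going from electronic energy to enthalpy at B3LYP-D3(BJ)/def2-SVP in the gas phase moves the barrier, counted from the separated molecules, by 0.2 kcal/mol, which counts as about the same. The step to free energy is another matter: going from electronic energy to free energy (harmonic, 1 atm) at B3LYP-D3(BJ)/def2-SVP in the gas phase raises the barrier, counted from the separated molecules, by 12.9 kcal/mol. In the treatment of low modes after Grimme, the entropy of each vibration lies between that of a harmonic oscillator and that of a free rotor, nearer the rotor the softer the vibration, while zero-point energy and enthalpy stay harmonic. With it, going from electronic energy to free energy (low modes after Grimme, 1 atm) at B3LYP-D3(BJ)/def2-SVP in the gas phase raises the barrier, counted from the separated molecules, by 13.6 kcal/mol. Changing the standard state of the harmonic value leads to a barrier of 20.8 kcal/mol in free energy (harmonic, 1 M) above the separated molecules at ωB97M-V/def2-TZVP//B3LYP-D3(BJ)/def2-SVP in the gas phase.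

Finally, the starting point of the count. The two partners form a complex, and from there the calculation finds a barrier of 16.8 kcal/mol in electronic energy above the complex of the two partners at ωB97M-V/def2-TZVP//B3LYP-D3(BJ)/def2-SVP in the gas phase. At the level of the geometries, counted from the complex of the two partners the barrier in electronic energy at B3LYP-D3(BJ)/def2-SVP in the gas phase is 9.2 kcal/mol higher than counted from the separated molecules. The depth of the complex is no sharp number here: in a double-zeta basis close partners borrow each other's basis functions, and that lowers both the complex and the transition state by a few kcal/mol against the separated molecules.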